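The bonds to make and break come straight from the drawing: `N#CC[N:2]=[N+:9]=[N-:6].CO/[CH:8]=[CH:3]\C>>CO[C@H:8]1[N:6]=[N:9][N:2](CC#N)[C@H:3]1C`. The step drawn here, read from left to right, is a 1,3-dipolar cycloaddition of an azide to an alkene.

On the left stand two small molecules. The azide is `N#CC[N:2]=[N+:9]=[N-:6]`: a cyano group, then a methylene carbon, then the chain of three nitrogens N2, N9 and N6. N2 is the inner end of that chain, bonded to the methylene carbon. N9 in the middle carries the formal plus charge, and N6 at the outer end carries the formal minus charge. The alkene is `CO/[CH:8]=[CH:3]\C`, an enol ether. C8 bears a methoxy group and one hydrogen, C3 bears a methyl group and one hydrogen, and the methoxy and methyl groups are drawn on the same side of the double bond.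

Two bonds form, and both run between the two molecules. N2-C3 forms, joining the substituted end of the azide to the methyl-bearing carbon. N6-C8 forms, joining the unsubstituted end of the azide to the methoxy-bearing carbon. Nothing comes apart as drawn: every atom of both molecules stays in the product. C3-C8 drops to a single bond. N2-N9 drops to a single bond. N9-N6 is drawn as a double bond on both sides of the arrow. The cyano group stays as it is, out on the methylene carbon.

The product is a five-membered ring of C3, C8, N6, N9 and N2, with no formal charges left. N2 now bears the cyanomethyl group and two ring bonds, C8 bears the methoxy group and N6, and C3 bears the methyl group and N2, with C3 and C8 drawn as stereocentres.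

Counted from the separated molecules; in this class two molecules meet at the saddle point; all at B3LYP-D3(BJ)/def2-SVP, geometries and harmonic frequencies too, as ideal gases at 298.15 K and 1 atm each. From electronic to Gibbs free energy a barrier adds three changes: zero-point energy, thermal enthalpy, and entropy times minus the temperature. The barrier goes from 12.5 kcal/mol in electronic energy to 27.2 kcal/mol in free energy: by +14.7 kcal/mol. The entropy term alone comes to +14.2 kcal/mol: at the saddle point two molecules move as one unit, and free motion has turned into vibration. 470 reactions of the class are counted: their median correction is +13.9 kcal/mol, and four of five run from +12.9 kcal/mol to +15.1 kcal/mol; here it lies inside that range. Adding 13.9 kcal/mol to the electronic barrier of each of these reactions gave the one in free energy to within 1.2 kcal/mol in at least four cases in five: the margin to keep. Here: 26.4 kcal/mol by the sum, 27.2 kcal/mol by the calculation: 0.8 kcal/mol apart, inside the margin. B3LYP-D3(BJ)/def2-SVP puts this step's electronic barrier too low: on the same geometries ωB97M-V/def2-TZVP gives 19.7 kcal/mol.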